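Let us begin with what is drawn on the board: `c1ccc([N+:3](=[CH2:1])[O-:4])cc1.C=CC[CH:5]=[CH2:9]>>C=CC[C@@H:5]1[CH2:1][N:3](c2ccccc2)[O:4][CH2:9]1`. On the left partner, C1 is a methylene end, doubly bonded to N3. N3 carries the phenyl ring, the positive formal charge and O4, and O4 carries the negative formal charge. On the right partner, C9 is a methylene end, doubly bonded to C5, and C5 carries the allyl group, which keeps its own double bond in the product as drawn. C1-C5 forms and O4-C9 forms, so the product closes a ring of five atoms: C1, N3, O4, C9 and C5. C1-N3 drops to a single bond, and C5-C9 drops to a single bond.

The step drawn here, read from left to right, is a 1,3-dipolar cycloaddition of a nitrone to an alkene.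

The calculation finds an endo saddle point, with the reacting atoms in a ring of five atoms. That structure and the minima on both sides were optimised at B3LYP-D3(BJ)/def2-SVP in the gas phase, and every other level we discuss is a single point on those same structures. How high is the barrier at each level? And how far apart do these levels place it?

Unless something else is named, an energy here is an electronic energy at B3LYP-D3(BJ)/def2-SVP in the gas phase and a barrier is counted from the separated molecules.

We begin by changing the basis set and leaving the rest of the level's name alone. Set against B3LYP-D3(BJ)/def2-SVP, B3LYP-D3(BJ)/6-31G(d)//B3LYP-D3(BJ)/def2-SVP moves the barrier, counted from the separated molecules, by 0.4 kcal/mol: the two values count as about the same; both barriers are in electronic energy in the gas phase. Next we keep the basis set of the geometry's level and change the functional instead. Set against B3LYP-D3(BJ)/def2-SVP, PBE0-D3(BJ)/def2-SVP//B3LYP-D3(BJ)/def2-SVP lowers the barrier, counted from the separated molecules, by 1.3 kcal/mol; both barriers are in electronic energy in the gas phase. Now we take a level with another functional and another basis set. Set against B3LYP-D3(BJ)/def2-SVP, ωB97M-V/def2-TZVP//B3LYP-D3(BJ)/def2-SVP raises the barrier, counted from the separated molecules, by 6.2 kcal/mol; both barriers are in electronic energy in the gas phase.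

Now for the barriers themselves, beginning with the level of the geometry. Here the saddle point stands at a barrier of 2.9 kcal/mol in electronic energy above the separated molecules at B3LYP-D3(BJ)/def2-SVP in the gas phase. The single point with the changed basis set brings a barrier of 2.5 kcal/mol in electronic energy above the separated molecules at B3LYP-D3(BJ)/6-31G(d)//B3LYP-D3(BJ)/def2-SVP in the gas phase. The next single point brings a barrier of 1.6 kcal/mol in electronic energy above the separated molecules at PBE0-D3(BJ)/def2-SVP//B3LYP-D3(BJ)/def2-SVP in the gas phase, and the same saddle point also carries a barrier of 8.3 kcal/mol in electronic energy above the complex of the two partners at PBE0-D3(BJ)/def2-SVP//B3LYP-D3(BJ)/def2-SVP in the gas phase. Keep basis-set superposition in mind: with a double-zeta basis, partners that sit close use each other's basis functions, so the complex and the saddle point both come out a few kcal/mol too low relative to the separated molecules. One level remains on our list. The final single point brings a barrier of 9.1 kcal/mol in electronic energy above the separated molecules at ωB97M-V/def2-TZVP//B3LYP-D3(BJ)/def2-SVP in the gas phase.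

What about the two ends of the path, the product against the two reactants? For the level of the geometry, the step has a reaction energy of -37.9 kcal/mol in electronic energy between the separate, relaxed molecules of the two sides at B3LYP-D3(BJ)/def2-SVP in the gas phase. With the changed basis set, we write down a reaction energy of -39.2 kcal/mol in electronic energy between the separate, relaxed molecules of the two sides at B3LYP-D3(BJ)/6-31G(d)//B3LYP-D3(BJ)/def2-SVP in the gas phase. The next entry on the board is a reaction energy of -45.8 kcal/mol in electronic energy between the separate, relaxed molecules of the two sides at PBE0-D3(BJ)/def2-SVP//B3LYP-D3(BJ)/def2-SVP in the gas phase. The list closes with a reaction energy of -40.0 kcal/mol in electronic energy between the separate, relaxed molecules of the two sides at ωB97M-V/def2-TZVP//B3LYP-D3(BJ)/def2-SVP in the gas phase.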